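`N[C:3](O)([CH3:2])[CH2:9]N[CH:4]=[CH2:7]`

Four bonds to sort out. C7-H2 forms. C9-C4 forms. C2-H2 breaks. C3-C9 breaks. I write the step down as `N[C:3](O)([CH3:2])[CH2:9]N[CH:4]=[CH2:7]>>N[C:3](O)=[CH2:2].N1[CH:4]([CH3:7])[CH2:9]1` and read it atom by atom.

The reactant is one chain, `N[C:3](O)([CH3:2])[CH2:9]N[CH:4]=[CH2:7]`. C3 carries an amino group, a hydroxyl group, the methyl carbon C2 and the methylene C9. C9 is bonded to a nitrogen, and that nitrogen holds the vinyl group made of C4 and C7. On the product side there are two molecules, `C=C(N)O` and `CC1CN1`.

What does each change do? When C9-C4 forms, C9, C4 and the nitrogen between them make a three-membered ring. When C3-C9 breaks, the chain falls into two parts. H2 sits on C2 in the reactant and on C7 in the product, where C7 is a methyl group. C3-C2 rises to a double bond. C4-C7 drops to a single bond.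

I count the reacting atoms round: H2, C2, C3, C9, C4, C7, and back to H2. Six atoms, one ring at the saddle point.

Now my questions. How long are the four bonds at the saddle point? Is the hydrogen shift as far along as the change in the carbon skeleton? Which side does the saddle point look like?

Geometry comes next. The calculation gives lengths of 1.85 Å for C7-H2 and 1.73 Å for C9-C4 and 1.16 Å for C2-H2 and 2.53 Å for C3-C9 at the transition state.

For a share of change I need a definition: by bond order is meant the Wiberg bond order in the IAO basis, by charge the IAO charge, at B3LYP-D3(BJ)/def2-SVP on the data set's geometries. I take the hydrogen pair by itself: C2-H2 has made 20% of its change in bond order at the transition state, and C7-H2 has made 18% of its change in bond order. The calculation reads the pair this way: C2-H2 and C7-H2 are about equally far along at the transition state.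

Now the skeleton: C3-C9 has made 77% of its change in bond order at the transition state, and C9-C4 has made 64% of its change in bond order. I set skeleton against hydrogen: at the transition state, C3-C9 is further along than C2-H2, and C9-C4 is further along than C7-H2 at the transition state. How even is the whole set of changes? The calculation gives a synchronicity of 0.62 at the transition state.

What of the two bonds that change in order only? The calculation finds C3-C2 with a bond order of 1.14 at the transition state and C4-C7 with a bond order of 1.36.

Where does the charge sit on the two parts that separate? The calculation puts 0.36 e on C3 and -0.27 e on C9.

Reactant-like or product-like? Here, on average the four forming and breaking bonds stand at 45% of their change in bond order at the transition state, and this is a central transition state.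

Now the energies, with the convention in front: energies are given in electronic energy at B3LYP-D3/TZVP in the gas phase, unless something else is named, and a barrier is counted from the reactant as the data set optimised it on its own. Bond orders and charges are ours, at B3LYP-D3(BJ)/def2-SVP on the geometries of the RGD1 data set; the energies are that set's own, at B3LYP-D3/TZVP; the set assigned the saddle point to this reaction with a trained classifier, and it reports no path followed from it at a DFT level.

How high is the climb? The calculation gives a barrier in electronic energy at B3LYP-D3/TZVP in the gas phase (above the reactant as the data set optimised it on its own) that comes to 95.7 kcal/mol.

How do the two sides compare? The calculation gives a reaction energy in electronic energy at B3LYP-D3/TZVP in the gas phase (between the molecules of the two sides, each as the data set optimised it on its own) that comes to 34.6 kcal/mol.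

And the way back? For that the calculation gives a reverse barrier in electronic energy at B3LYP-D3/TZVP in the gas phase (above the separate products, each as the data set optimised it on its own) that comes to 61.1 kcal/mol.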